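The forecaster could see the structures, the bonds that change, the level and the medium; it could see no number of the calculation. The step as drawn is `CC(C)(C)OC(=O)[C:8](=[CH2:2])[CH2:1][Se@@:4](C)=[O:5]>>CC(C)(C)OC(=O)[C:8]([CH2:2][O:5][Se:4]C)=[CH2:1]`. The step drawn here, read from left to right, is a [2,3]-sigmatropic rearrangement of an allylic sulfoxide or selenoxide (the Mislow-Evans type).

In the reactant, Se4 carries a methyl group and the oxygen O5, and it is bonded to the methylene carbon C1. C1 is joined to C8, which bears the tert-butyl ester group and a double bond to the methylene end C2. In the product, O5 is bonded to both C2 and Se4, and C1 is the methylene end of the double bond. C2-O5 forms and C1-Se4 breaks. C8-C1 rises to a double bond, while C2-C8 drops to a single bond. Se4-O5 also drops to a single bond.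

The forecaster reasoned that the highly polarized selenium-oxygen bond and the long, weak carbon-selenium bond would make the shift easy. The forecaster assumed that the ester group would slightly deplete C2 of electron density, and that the nucleophilic oxygen would attack at that carbon. The forecaster mistakenly reasoned that a mild rise in the barrier should come from that depletion, though depletion in itself makes a carbon easier for a nucleophile to attack. The forecaster argued that trading the selenium-oxygen double bond and the carbon-selenium bond for a carbon-oxygen bond and a selenium-oxygen single bond should be downhill, and that the transition state should not be late. The forecaster concluded that the weak bond and the release of energy should set the height of the barrier. The forecaster expected C1-Se4 to be moderately stretched at the transition state, and C2-O5 to be still fairly long there. The release of energy would pull the saddle point toward the reactant, and the pyramidalization of C2 and the stretching of the carbon-selenium bond would pull it the other way. The forecaster judged the position central.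

The first question for the calculation is how high the climb from the selenoxide is. Energies are given in electronic energy at ωB97M-V/def2-TZVP//B3LYP-D3(BJ)/def2-SVP in the gas phase and a barrier is counted from the reactant at its lowest located minimum, unless something else is named. For this step the calculation yields a barrier of 13.0 kcal/mol at ωB97M-V/def2-TZVP//B3LYP-D3(BJ)/def2-SVP in the gas phase, in electronic energy, above the reactant at its lowest located minimum. The blind forecast of 14.0 kcal/mol for the barrier in electronic energy above the reactant at its lowest located minimum at ωB97M-V/def2-TZVP//B3LYP-D3(BJ)/def2-SVP in the gas phase came out 1.0 kcal/mol too high, which counts as a hit. Formation of the product comes with a -13.5 kcal/mol reaction energy at ωB97M-V/def2-TZVP//B3LYP-D3(BJ)/def2-SVP in the gas phase, in electronic energy, between the reactant and the product, each at its lowest located minimum.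

Next come the two bonds drawn as changing, starting on the carbon side of selenium. The optimised path has a C1-Se4 distance of 2.03 Å at the reactant end of the path and a C1-Se4 distance of 2.35 Å at the transition state. The forecast of 2.35 Å for C1-Se4 came out exactly right, which counts as a hit. On the oxygen side stand a C2-O5 distance of 1.43 Å at the product end of the path and a C2-O5 distance of 2.00 Å at the transition state. The forecast of 2.05 Å for C2-O5 came out 0.05 Å too long, which counts as a hit.

The distribution of charge is the next matter. Charges are IAO charges and bond orders are Wiberg bond orders in the IAO basis, at B3LYP-D3(BJ)/def2-SVP. Selenium bears a charge of 1.08 e on Se4 at the reactant end of the path and a charge of 0.80 e on Se4 at the transition state. The oxygen bears a charge of -0.86 e on O5 at the reactant end of the path and a charge of -0.71 e on O5 at the transition state. The carbon that holds selenium has a charge of -0.40 e on C1 at the reactant end of the path and a charge of -0.29 e on C1 at the transition state. The alkene end has a charge of -0.24 e on C2 at the reactant end of the path and a charge of -0.14 e on C2 at the transition state.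

How far has each bond come at the saddle point? The two bonds drawn as forming and breaking appear as C2-O5 with a bond order of 0.40 and C1-Se4 with a bond order of 0.53. The remaining three appear as C8-C1 with a bond order of 1.31, C2-C8 with a bond order of 1.42 and Se4-O5 with a bond order of 1.13. C2-O5 has made 39% of its change in bond order, and C1-Se4 has made 33% of its change in bond order. The two forming and breaking bonds have made 36% of their change in bond order on average. The blind forecast that the transition state would be central does not hold: the saddle point is early.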